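Let us begin with what the forecaster has in front of it. It sees the structures, the bonds that change, the level and the medium, and it sees no number of any kind: no energy, no length, no bond order. We write the reaction on the board: `[C@@H](N)([C@]([O-:6])([NH2+:5]CCC)OC)CS(=O)(CCN)=O.c1ccc[nH:10][c:4]1=[O:2]>>CCC[NH:5][C@@](OC)([OH:6])[C@H](CS(=O)(CCN)=O)N.[n:10]1cccc[c:4]1[OH:2]`. As drawn, the step is a proton relay via 2-pyridone which converts a zwitterionic tetrahedral adduct into the neutral form.

Let us read the drawing before anything else. In the substrate, N5 bears the positive formal charge and O6 the negative one, and both sit on the same carbon. The pyridone is a six-membered ring with H10 on N10 and the carbonyl oxygen O2 on C4. Two bonds form, O6-H10 and H5-O2. Two break, N5-H5 and N10-H10.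

With only that much, the forecaster reasoned that the separated charges would be poorly stabilised in the gas phase. It reasoned that the naked alkoxide at O6 would be an extremely strong base, and that H10 should be strongly drawn toward it. The forecaster expected H5 to be acidic and to be in weak contact with O2 in the reactants. It expected O2 to grow more basic as N10 loses its proton. Once negative charge builds on the pyridone, O2 should pull H5 away with almost no resistance. The reactants should then lie in a shallow well. The forecaster concluded that the main cost would be the reorganisation of the cyclic array of weak contacts. It guessed a barrier from that cost. The forecaster pictured N5-H5 as only modestly stretched at the transition state. It pictured H5-O2 as a close contact and no completed transfer.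

Now we turn to the calculation. The neural network potential OrbMol v2 provided geometries and energies. Gas-phase electronic energy is meant, measured from the path's first minimum; at the reactant end the molecules lie together as one complex.

Let us write the energy of the whole step on the board, with a reaction energy of -2.8 kcal/mol, from one end of the path to the other, with the products together as one complex. And how high is the climb? The step has a barrier of 4.0 kcal/mol. The blind guess of 2.0 kcal/mol for the barrier came out 2.0 kcal/mol too low. The barrier is counted from a single conformer and arrangement of the partners, and a lower one is not ruled out.

We go on to the saddle point itself, and we begin with H10. The reactant has N10-H10 of length 1.05 Å at the start of the path. The saddle point shows N10-H10 measuring 1.36 Å in the transition state beside O6-H10 measuring 1.14 Å at the saddle point. The product has an O6-H10 separation of 0.99 Å at the path's end.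

We want bond orders on the board as well, and bond orders are Wiberg values, from GFN2-xTB. For H10, the saddle point has N10-H10 with a bond order of 0.34 at the saddle and O6-H10 with a bond order of 0.52. For H5, it has N5-H5 with a bond order of 0.70 and H5-O2 with a bond order of 0.19. In the pyridone ring's carbonyl group we read O2-C4 with a bond order of 1.38.

What about the lengths around H5? The reactant has N5-H5 of length 1.04 Å at the reactant end of the path. The optimised saddle point has N5-H5 measuring 1.10 Å in the transition structure. The guess of 1.12 Å for N5-H5 came out 0.02 Å too long.

Let us look at O2 from the other side of the board. In the product we find H5-O2 of length 1.00 Å at the product end. The saddle point shows H5-O2 of length 1.49 Å at the saddle. The guess of 1.45 Å for H5-O2 lay 0.04 Å too short. The potential was trained to match ωB97M-V in def2-TZVPD. A correction fitted to DFT on steps of this kind lowered the energy of the saddle point by three tenths of a kcal/mol. Zero-point energy is left out of the electronic energies, while a hydrogen moves in this step.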